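`C=C/[CH:6]=[N+:1](/C)[CH2-:3].N#CC[CH:9]=[CH2:5]>>C=C[C@@H:6]1[N:1](C)[CH2:3][CH2:5][C@@H:9]1CC#N`

`C=C/[CH:6]=[N+:1](/C)[CH2-:3].FC(F)(F)[CH:9]=[CH2:5]>>C=C[C@@H:6]1[N:1](C)[CH2:3][CH2:5][C@@H:9]1C(F)(F)F`

The pair shown is made of two reactions of a single class: from left to right as drawn, a 1,3-dipolar cycloaddition of an azomethine ylide to an alkene each time.

One group changes between the two structures: C9 carries a cyanomethyl group in the cyanomethyl member and a trifluoromethyl group in the trifluoromethyl member. On the left of each reaction stand two molecules. One is the azomethine ylide, with a formal positive charge on N1, a double bond from N1 to C6, and a formal negative charge on the methylene end C3; C6 also bears a vinyl group. The other is a terminal alkene, with C9 double-bonded to the methylene end C5. On the right stands one molecule, a saturated five-membered ring of N1, C3, C5, C9 and C6 with no formal charges, where N1 has single bonds to its neighbours. Two bonds are new in both reactions: C6-C9 and C3-C5. C9-C5 drops to a single bond. The drawing has no bond broken outright. The changed group sits directly on C9, an atom whose bonds change: on the left as a substituent of the alkene, on the right as a substituent of the ring, where C9 is bonded to C6 and C5.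

Structures are not part of the comparison: reactants and products are those of B3LYP-D3(BJ)/def2-SVP, and so are the harmonic frequencies; only the kind of energy changes; level and medium stay B3LYP-D3(BJ)/def2-SVP and the gas phase; reaction energies are ranked with their signs, the more negative being the lower, and not ranked at 1.0 kcal/mol or less apart; both reaction energies are defined alike: the difference between the separate, relaxed molecules of the two sides, with the left-hand side subtracted; each free energy is that of ideal gases at 1 atm and 298.15 K; two molecules end as one in both reactions: translation and rotation are given up for vibration, a loss of entropy that the free energy counts and the electronic energy does not.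

In electronic energy, -61.7 kcal/mol is computed as the reaction energy of the cyanomethyl member, -63.3 kcal/mol as that of the trifluoromethyl member; the trifluoromethyl member's reaction energy is the lower of the two, by 1.6 kcal/mol.

In free energy the reaction energy of the cyanomethyl member is -42.8 kcal/mol and that of the trifluoromethyl member -43.9 kcal/mol: a difference of 1.1 kcal/mol, and the trifluoromethyl member lies lower.

Run the trifluoromethyl member's reaction forwards and the cyanomethyl member's backwards, on paper: the energy of that exchange is the trifluoromethyl member's reaction energy less the cyanomethyl member's.

The cyanomethyl member's reaction energy shifts by +18.9 kcal/mol between electronic energy and free energy; the trifluoromethyl member's shifts by +19.4 kcal/mol; the difference was -1.6 kcal/mol and becomes -1.1 kcal/mol: a change of 0.5 kcal/mol.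

From 354 reactions of this class 381 pairs were formed and counted: signs aside, the median is 18.6 kcal/mol for a reaction energy's shift and 0.5 kcal/mol for a difference's change, and 1.0 kcal/mol bounds the change in eight pairs out of ten; a lower member is named in electronic energy in 298 pairs; in free energy that member stays lower in 278, gives way in none, and the call is too close in 20; this pair is part of that count.

If a further pair from the class is to be judged, take the difference in free energy to be its value in electronic energy: within 1.0 kcal/mol of that value eight times out of ten; in 278 of the 298 ranked pairs the lower member stays the same; one reaction energy alone shifts by 18.6 kcal/mol in the median, at least double the 0.5 kcal/mol of a difference; the accuracy of the harmonic treatment is not what these counts test.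

In this pair the difference changes by 0.5 kcal/mol, within the rule's 1.0 kcal/mol; and the trifluoromethyl member keeps the lower reaction energy from electronic energy to free energy.

How often such an estimate holds was counted on some computed cases of the class; for further cases it may hold less often.

On the same geometries the more reliable ωB97M-V/def2-TZVP gives electronic reaction energies of -69.6 kcal/mol for the cyanomethyl member and -70.5 kcal/mol for the trifluoromethyl member.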